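Look first at what the four paths share. All of them start from the same two molecules, the diene `F[C:6]([CH:7]=[CH2:8])=[CH2:5]` and the aldehyde `Fc1ccc(C[CH:9]=[O:1])cc1`. Read the diene along its chain: C5 and C8 are its two methylene ends, C6 carries the fluorine, and C7 carries a hydrogen. The aldehyde offers its carbonyl group, C9 and O1. You can see that every path joins these four atoms in pairs and ends in a ring of six atoms with one oxygen in it. At each transition state, too, the reacting atoms form a ring of six atoms.

Where, then, is the fork? Ask which end of the diene meets which end of the carbonyl group. Here is the exo para path as drawn: `F[C:6]([CH:7]=[CH2:8])=[CH2:5].Fc1ccc(C[CH:9]=[O:1])cc1>>Fc1ccc(C[C@@H:9]2[CH2:8][CH:7]=[C:6](F)[CH2:5][O:1]2)cc1`. C8-C9 forms, C5-O1 forms, and the product is `F[C:6]1=[CH:7][CH2:8][C@@H:9](Cc2ccc(F)cc2)[O:1][CH2:5]1`. On all four paths C7-C6 rises to a double bond, and each of C8-C7, C6-C5 and C9-O1 drops to a single bond. Now swap the partners, and you have the exo meta path: `F[C:6]([CH:7]=[CH2:8])=[CH2:5].Fc1ccc(C[CH:9]=[O:1])cc1>>Fc1ccc(C[C@@H:9]2[CH2:5][C:6](F)=[CH:7][CH2:8][O:1]2)cc1`. Here C5-C9 forms, C8-O1 forms, and the product is `FC1=CCO[C@H](Cc2ccc(F)cc2)C1`. Each of these two bond patterns also comes under a second name, endo. The endo para path ends in `FC1=CC[C@H](Cc2ccc(F)cc2)OC1`, and the endo meta path ends in the structure drawn for the exo meta path. The endo para and exo para products are drawn as mirror images, but the hand drawn is arbitrary: each path gives both enantiomers.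

Three questions are open, and the first needs a yardstick. By bond order is meant the Wiberg bond order in the IAO basis, at B3LYP-D3(BJ)/def2-SVP. How far have the two new bonds come at each transition state? How high is each barrier? And what goes along with the barrier?

Take the exo para path: C8-C9 stands at 49% of its change in bond order at the transition state of the exo para path, and C5-O1 stands at 37% of its change in bond order. For the pair, the two forming bonds have made 43% of their change in bond order on average. Move to the exo meta path, with its other pair of bonds: C5-C9 stands at 49% of its change in bond order at the transition state of the exo meta path, and C8-O1 stands at 34% of its change in bond order. As a pair, the two forming bonds have made 42% of their change in bond order on average. The endo para path has the bonds of the exo para path under its own name: C8-C9 stands at 50% of its change in bond order at the transition state of the endo para path, and C5-O1 stands at 35% of its change in bond order. Here the pair gives this: the two forming bonds have made 43% of their change in bond order on average. The endo meta path has the bonds of the exo meta path: C5-C9 stands at 47% of its change in bond order at the transition state of the endo meta path, and C8-O1 stands at 37% of its change in bond order. For this pair, the two forming bonds have made 42% of their change in bond order on average.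

Now for the energies. The setting, unless another is named: electronic energy, ωB97M-V/def2-TZVP//B3LYP-D3(BJ)/def2-SVP, the gas phase, with a barrier measured from the separated molecules. How high is each barrier, then? The calculation sets the four paths out in rising order of the barrier in electronic energy above the separated molecules at ωB97M-V/def2-TZVP//B3LYP-D3(BJ)/def2-SVP in the gas phase: the endo meta path, 22.5 kcal/mol, and the exo meta path, 23.3 kcal/mol, about the same; the endo para path, 27.6 kcal/mol, and the exo para path, 28.2 kcal/mol, about the same.

What about the two meta paths? The barrier in electronic energy above the separated molecules at ωB97M-V/def2-TZVP//B3LYP-D3(BJ)/def2-SVP in the gas phase of the endo meta path and that of the exo meta path lie 0.8 kcal/mol apart, which counts as about the same. The endo meta path and the exo meta path lie too close to name a winner. Turn to the para paths: the barrier in electronic energy above the separated molecules at ωB97M-V/def2-TZVP//B3LYP-D3(BJ)/def2-SVP in the gas phase of the endo para path lies 5.1 kcal/mol above that of the endo meta path. For the exo para path, the barrier in electronic energy above the separated molecules at ωB97M-V/def2-TZVP//B3LYP-D3(BJ)/def2-SVP in the gas phase of the exo para path lies 5.7 kcal/mol above that of the endo meta path. The series as a whole has a range of 5.7 kcal/mol between the lowest and the highest value of the barrier in electronic energy above the separated molecules at ωB97M-V/def2-TZVP//B3LYP-D3(BJ)/def2-SVP in the gas phase in the series.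

What can you say about the transition states themselves? Start with their place on the path: the transition state is central in all four paths. Next, look at the two new bonds on one path, the exo meta path. At the transition state of the exo meta path, C8-O1 is less advanced than C5-C9. Each path also carries a synchronicity. The para paths show a synchronicity of 0.86 at the transition state of the exo para path and a synchronicity of 0.83 at the transition state of the endo para path. The meta paths show a synchronicity of 0.82 at the transition state of the exo meta path and a synchronicity of 0.87 at the transition state of the endo meta path.

One question remains, and it takes you to the far end of each path, the ring products. The calculation places them in rising order of the reaction energy in electronic energy between the separate, relaxed molecules of the two sides at ωB97M-V/def2-TZVP//B3LYP-D3(BJ)/def2-SVP in the gas phase: the endo meta path, -28.5 kcal/mol, and the exo meta path, -28.4 kcal/mol, about the same; the endo para path, -27.1 kcal/mol, and the exo para path, -26.8 kcal/mol, about the same. The small gap between the para products, like that between the meta products, can only come from the conformers computed. Does the reaction energy go along with the barrier here? Among the four paths, in every pair that differs in both, the lower barrier in electronic energy above the separated molecules at ωB97M-V/def2-TZVP//B3LYP-D3(BJ)/def2-SVP in the gas phase goes with the lower reaction energy between the separate, relaxed molecules of the two sides.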